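Start with who sits where. The alkyne is `COC(=O)OC(C)(C)[C:7]#[CH:1]`: C1 is the terminal carbon and carries one hydrogen, while C7 is the inner alkyne carbon. The neighbour of C7 is a carbon holding two methyl groups and an oxygen, and that oxygen is the alkyl end of a methyl carbonate. The boron partner is `C1CO[BH:9]O1`. Its ring has five members: one boron, two oxygens and two methylene carbons. B9 sits in that ring between the two oxygens, and H9 is its one substituent outside the ring.

The whole change as drawn: `COC(=O)OC(C)(C)[C:7]#[CH:1].C1CO[BH:9]O1>>COC(=O)OC(C)(C)[C:7](=[CH2:1])[B:9]1OCCO1`.

As drawn, from left to right, this step is a hydroboration of an alkyne by a free monomeric borane, boron and hydrogen adding to one side over four centres.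

Now the labels. Boron goes to the inner alkyne carbon and hydrogen goes to the terminal one. C7-B9 forms, tying the boron ring to the carbon whose neighbour holds the two methyl groups. C1-H9 forms at the chain end. B9-H9 breaks. C7-C1 is drawn triple in the alkyne and double in the product. New in the product is a terminal methylene: C1 now bears two hydrogens, and C7 bears the boron ring on one side of the alkene. B9 now bears C7 and its two ring oxygens.

Both barriers are electronic energies in the gas phase, counted from the separated molecules, on geometries from B3LYP-D3(BJ)/def2-SVP. The barrier of this step: 30.4 kcal/mol at M06-2X/def2-TZVP; 29.6 kcal/mol at ωB97M-V/def2-TZVP; the move, -0.8 kcal/mol. The median move among 126 steps of its class computed alike is -0.7 kcal/mol; eight of ten moves range from -1.6 kcal/mol to -0.2 kcal/mol: this step lies inside that span. In size the class's median move, -0.7 kcal/mol, stays under the allowance, so the allowance matters more; what carries over to a next step computed alike is the barrier at M06-2X/def2-TZVP plus the class's median, with an allowance of 0.9 kcal/mol, as an estimate of the barrier at ωB97M-V/def2-TZVP: no fewer than eight of ten counted steps lay within the allowance. Left as it stands, this step's 30.4 kcal/mol at M06-2X/def2-TZVP lies 0.8 kcal/mol from its barrier at ωB97M-V/def2-TZVP; the class's median added gives a sum of 29.7 kcal/mol, 0.1 kcal/mol away: within the allowance. This step is itself among the 126 steps counted.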